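In `c1ccc([C:6]#[N+:5][S-:9])cc1.C[C:3](C=O)=[CH2:7]>>C[C@:3]1(C=O)[C:6](c2ccccc2)=[N:5][S:9][CH2:7]1`, a phenyl ring sits on C6, which is triply bonded to N5; N5 bears a formal positive charge and is bonded to S9, which bears a formal negative charge. In the other molecule, C3 carries a methyl group and a carbonyl group and is double-bonded to C7, a methylene end. As drawn, from left to right, this step is a 1,3-dipolar cycloaddition of a nitrile sulfide to an alkene. C6-C3 forms and S9-C7 forms, while C3-C7 drops to a single bond and C6-N5 drops to a double bond. The product is a five-membered ring. In it, C3 has four carbon neighbours: the methyl carbon, the carbonyl carbon, C6 and C7.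

How high is the saddle point that connects these two ends? Is there one number for that height, or several correct ones, depending on the kind of energy quoted? The path runs through an s-trans transition state: the oxygen of the carbonyl group lies on the side of its bond to C3 away from the double bond C3-C7.

For what follows, unless something else is named, barriers are counted from the separated molecules and given in electronic energy, in the gas phase, at ωB97M-V/def2-TZVP//B3LYP-D3(BJ)/def2-SVP. The calculation finds a barrier of 6.0 kcal/mol above the separated molecules, in electronic energy at ωB97M-V/def2-TZVP//B3LYP-D3(BJ)/def2-SVP in the gas phase. Zero-point energy is the first correction, and with it the saddle point stands at a barrier of 6.9 kcal/mol above the separated molecules, in electronic energy with zero-point energy at ωB97M-V/def2-TZVP//B3LYP-D3(BJ)/def2-SVP in the gas phase. Enthalpy comes next, with a barrier of 6.4 kcal/mol above the separated molecules, in enthalpy at ωB97M-V/def2-TZVP//B3LYP-D3(BJ)/def2-SVP in the gas phase. Free energy enters after that, and the calculation places the saddle point at a barrier of 19.4 kcal/mol above the separated molecules, in free energy (harmonic, 1 atm) at ωB97M-V/def2-TZVP//B3LYP-D3(BJ)/def2-SVP in the gas phase.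

The vibrations can also be handled differently. The treatment of low modes after Grimme gives each vibration an entropy between that of a harmonic oscillator and that of a free rotor, closer to the rotor the softer the vibration, while zero-point energy and enthalpy stay harmonic. With this treatment the saddle point stands at a barrier of 20.1 kcal/mol above the separated molecules, in free energy (low modes after Grimme, 1 atm) at ωB97M-V/def2-TZVP//B3LYP-D3(BJ)/def2-SVP in the gas phase.

One choice remains, the standard state. For harmonic modes, the change of standard state gives a barrier of 17.5 kcal/mol above the separated molecules, in free energy (harmonic, 1 M) at ωB97M-V/def2-TZVP//B3LYP-D3(BJ)/def2-SVP in the gas phase. For low modes after Grimme, it gives a barrier of 18.2 kcal/mol above the separated molecules, in free energy (low modes after Grimme, 1 M) at ωB97M-V/def2-TZVP//B3LYP-D3(BJ)/def2-SVP in the gas phase.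

Where does the step lead? The step has a reaction energy of -38.3 kcal/mol between the minima at the two ends of the path, in electronic energy at ωB97M-V/def2-TZVP//B3LYP-D3(BJ)/def2-SVP in the gas phase. The path shows a reaction energy of -27.3 kcal/mol between the minima at the two ends of the path, in electronic energy at B3LYP-D3(BJ)/def2-SVP in the gas phase.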